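Let me set out the fork. Two molecules meet, and they are the same on both paths: `[CH:4]#[N+:8][NH-:6]` and `C[C:9](C)=[CH:2]CC#N`. I read the small one as a chain of three atoms, C4, N8, N6. C4 carries one hydrogen, N8 a formal plus and N6 a formal minus, with a hydrogen on it. In the other molecule, C2 and C9 share a double bond. C9 carries two methyl groups. C2 carries one hydrogen and a methylene linked to the cyano group.

The chain has two ends and the double bond has two carbons. That gives two pairings, and I write both down. One is the methyl-bearing carbon at nitrogen path: `[CH:4]#[N+:8][NH-:6].C[C:9](C)=[CH:2]CC#N>>C[C:9]1(C)[NH:6][N:8]=[CH:4][C@@H:2]1CC#N`. Here C4-C2 forms and N6-C9 forms. The other is the methyl-bearing carbon at carbon path: `[CH:4]#[N+:8][NH-:6].C[C:9](C)=[CH:2]CC#N>>C[C:9]1(C)[CH:4]=[N:8][NH:6][C@H:2]1CC#N`. Here C4-C9 forms and N6-C2 forms.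

Now I walk around each product. In `C[C:9]1(C)[NH:6][N:8]=[CH:4][C@@H:2]1CC#N` I start at C9, with its two methyl groups, and step to N6, which keeps its hydrogen. Then come N8, C4 and C2, and C2 closes back onto C9. In `C[C:9]1(C)[CH:4]=[N:8][NH:6][C@H:2]1CC#N` I start at C9 again and step to C4. Then come N8, N6 and C2, and C2 closes back onto C9. Both rings have five atoms. In each, C4 and N8 are drawn with a double bond, where the small molecule has a triple bond. In each, the bond between C2 and C9 drops to a single bond. The formal charges are gone from both drawings.

That leaves my questions. What do the forming bonds measure at each transition state? How high is each barrier? Is there a clear gap between the paths? I fix one convention now: by bond order is meant the Wiberg bond order in the IAO basis, at B3LYP-D3(BJ)/def2-SVP.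

I take the methyl-bearing carbon at nitrogen path. The reacting atoms form a ring of five atoms at its transition state. The optimised structure has lengths of 2.28 Å for C4-C2 and 2.40 Å for N6-C9 at the transition state of the methyl-bearing carbon at nitrogen path.

Now the other path, where C9 pairs with C4. Its reacting atoms also form a ring of five atoms. Its saddle point has lengths of 2.22 Å for C4-C9 and 2.45 Å for N6-C2 at the transition state of the methyl-bearing carbon at carbon path.

Next, the energies. Energies are given in electronic energy at ωB97M-V/def2-TZVP//B3LYP-D3(BJ)/def2-SVP in the gas phase and a barrier is counted from the separated molecules, unless something else is named. Both barriers start from the same two molecules. Side by side, the barrier in electronic energy above the separated molecules at ωB97M-V/def2-TZVP//B3LYP-D3(BJ)/def2-SVP in the gas phase on the methyl-bearing carbon at nitrogen path, 8.5 kcal/mol, and that on the methyl-bearing carbon at carbon path, 9.4 kcal/mol, are about the same.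

I want the gap stated directly. In the calculation, the barrier in electronic energy above the separated molecules at ωB97M-V/def2-TZVP//B3LYP-D3(BJ)/def2-SVP in the gas phase of the methyl-bearing carbon at carbon path and that of the methyl-bearing carbon at nitrogen path lie 0.9 kcal/mol apart, which counts as about the same.

So, the verdict on the fork. The methyl-bearing carbon at nitrogen path and the methyl-bearing carbon at carbon path lie too close to name a winner.

Where does each saddle point stand along its path? The transition state is early in both paths.

Now I set the forming bonds of the two paths side by side. The two paths are about the same in the mean share of their change in bond order that the two forming bonds have made and the synchronicity, all at the transition state.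

What differs is the pairing of atoms. C9 pairs with N6 on one path and with C4 on the other. C2 takes the remaining end of the chain each time.

I turn to the two rings I drew. For the whole reaction, the reaction energy in electronic energy between the separate, relaxed molecules of the two sides at ωB97M-V/def2-TZVP//B3LYP-D3(BJ)/def2-SVP in the gas phase on the methyl-bearing carbon at nitrogen path, -68.9 kcal/mol, and that on the methyl-bearing carbon at carbon path, -68.4 kcal/mol, are about the same.

One check remains, at the level of the geometries. There, the barrier in electronic energy above the separated molecules at B3LYP-D3(BJ)/def2-SVP in the gas phase on the methyl-bearing carbon at nitrogen path, 4.7 kcal/mol, and that on the methyl-bearing carbon at carbon path, 5.4 kcal/mol, are about the same.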